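`FC(F)(F)[C:6]([CH:5]=[C:7]=[O:1])=[O:8].Cl[C:10]#[CH:3]`

Student: when this ketene meets this alkyne, how far along the path have the new bonds come at the saddle point, and does the step go with others of its class?

Tutor: Look for the bonds that have to be made and broken, O8-C10 and C7-C3 among them, in the reaction as drawn: `FC(F)(F)[C:6]([CH:5]=[C:7]=[O:1])=[O:8].Cl[C:10]#[CH:3]>>FC(F)(F)[c:6]1[cH:5][c:7](=[O:1])[cH:3][c:10](Cl)[o:8]1`.

As drawn, from left to right, this step is a [4+2] cycloaddition of an alpha-oxoketene with an alkyne to a 4H-pyran-4-one.

Let us take the molecules one at a time. The ketene is `FC(F)(F)[C:6]([CH:5]=[C:7]=[O:1])=[O:8]`. C6 carries the trifluoromethyl group and has O8 as its carbonyl oxygen. C5 carries one hydrogen and has a double bond to C7. C7 is the ketene carbon, with a second double bond to O1. The alkyne is `Cl[C:10]#[CH:3]`: C10 bears a chlorine atom, C3 bears a hydrogen atom, and a triple bond joins the two.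

The product is `FC(F)(F)[c:6]1[cH:5][c:7](=[O:1])[cH:3][c:10](Cl)[o:8]1`. It has a six-membered ring. Walk round that ring and you meet O8, C6, C5, C7, C3 and C10, and then O8 again.

Now compare the two sides. Two bonds form. O8-C10 forms between the carbonyl oxygen of the ketene and the chlorine-bearing carbon of the alkyne. C7-C3 forms between the ketene carbon and the hydrogen-bearing carbon of the alkyne. As drawn, no bond breaks outright in this step. The other changes are changes of order between atoms that stay joined. O8-C6 drops to a single bond. C5-C7 drops to a single bond. C6-C5 rises to a double bond. C10-C3, a triple bond in the alkyne, is a double bond in the drawn ring. C7 keeps O1 as a carbonyl oxygen in the product, drawn as a double bond on both sides of the arrow.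

Next, see what the reacting atoms bear. Chlorine sits directly on C10, one of the atoms of a forming bond. The trifluoromethyl group sits on C6, the ring neighbour of O8. In the product, O8 therefore stands between the carbon with the chlorine and the carbon with the trifluoromethyl group. C3 and C5 each bear one hydrogen, and they flank C7, the carbon with the carbonyl oxygen.

Counted from the complex of the two partners, the energies are electronic, at B3LYP-D3(BJ)/def2-SVP in the gas phase; how far a bond has come is measured by the share made of its change in Wiberg bond order from end to end of the path. 18.6 kcal/mol up to the saddle point, -61.3 kcal/mol from end to end of the path. At the saddle point O8-C10 measures 2.34 Å (bond order 0.12) and C7-C3 measures 2.00 Å (bond order 0.38). 23%: so far, on the mean, the two forming bonds have come at the saddle point; over 244 steps of the class, computed alike, the median is 24%, and the middle eight tenths run from 15% to 27%: this step lies inside that span. Halved at the median of their reaction energies, -58.4 kcal/mol, these steps show a median of 23% at the saddle points of the more downhill half and of 25% in the other half: in this class the bonds have come less far at the saddle points of the more downhill steps; this step is of the more downhill half. Taken class by class, 154 classes computed alike: the classes' saddle points lie at a median of 26% in the third with the most downhill median reaction energies (-108.0 kcal/mol to -35.0 kcal/mol), 39% in the middle third, 51% in the third at the uphill end (-10.0 kcal/mol to +38.3 kcal/mol); this step's class, at -58.4 kcal/mol, belongs to the first third; for related steps textbooks know this direction, the more downhill the earlier the saddle point, as the Hammond postulate. Over the steps of this step's class the bond in O8-C10's place is the further along at the saddle point in 0 of every 100, the one in C7-C3's place in 67; in 33 the two are level or no call can be made; in this step C7-C3 is the further along. Eight of ten or more of the steps of this step's class keep within 9 points of its median; allow for as much on a next step of the class; less far the more downhill that next step is.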